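Which bonds have to be made and which broken can be read from the drawing, `C[C@H]1[C@H](C=O)[C@:8]2(C)[N:2]=[N:6][C@H:7]1[N:9]=[N:1]2>>C[C@H]1[C@H](C=O)[C:8](C)=[N:2][N:6]=[CH:7]1.[N:9]#[N:1]`. The step drawn here, read from left to right, is a retro-Diels-Alder loss of dinitrogen from the bicyclic adduct of an azine and an alkene.

Two bonds have to break, C8-N1 and N9-C7, and both hold the same nitrogen pair to the rest of the molecule. No two atoms that stand apart in the reactant end up bonded, so nothing new is joined. What has to be made is extra bond order between atoms that are already neighbours.

The reactant is a bicycle with C8 and C7 as its two bridgehead atoms. Three bridges of two atoms each run between them, so every ring in it has six members. One bridge is N1 and N9, joined by a double bond, with N1 on C8 and N9 on C7. Another is N2 and N6, also joined by a double bond, with N2 on C8 and N6 on C7. The third is a pair of saturated carbons.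

The two ends of the molecule are unlike as drawn. C8 carries a methyl group, and its neighbour in the carbon bridge carries a formyl group. C7 carries a hydrogen, and its neighbour in the carbon bridge carries a methyl group. So C8-N1 starts from a carbon with a methyl group on it and a formyl-bearing carbon beside it, while N9-C7 starts from a carbon with a hydrogen on it and a methyl-bearing carbon beside it.

With C8-N1 and N9-C7 broken, N1 and N9 leave as dinitrogen, and N1-N9 becomes the triple bond of that small molecule. The part left behind keeps a six-membered ring. C8-N2 rises to a double bond, C7-N6 rises to a double bond, and N6-N2 drops to a single bond. Walking round that ring, one goes from C8 by a double bond to N2, by a single bond to N6, and by a double bond to C7. Then comes the carbon with the methyl group, then the carbon with the formyl group, and so back to C8. The formyl group and both methyl groups stay on the carbons that carried them in the reactant.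

Energies are electronic, at B3LYP-D3(BJ)/def2-SVP in the gas phase, counted from the minimum at the reactant end of the path; how far a bond has come means the share made of its change in Wiberg bond order between the path's two ends. The step has a barrier of 9.5 kcal/mol and a reaction energy of -35.3 kcal/mol. At the saddle point C8-N1 measures 1.84 Å (bond order 0.54) and N9-C7 measures 1.79 Å (bond order 0.59). The 376 steps of its class, computed alike, have a median of 39% for how far the two breaking bonds have come at the saddle point, and eight of ten lie between 36% and 42%; here it is 42% on the mean: this step lies at the upper edge of that span, within a point of its end. Of these steps the half with a reaction energy of -35.3 kcal/mol or under has its saddle points at a median of 38%, the other half at 39%: within a point of each other: in this class the two halves do not part; this step is of the more downhill half. Its class beside two others computed alike, in the order of their median reaction energies; each gives that median and the median of how far the bonds have come at the saddle points: this step's own class, 376 steps: -35.3 kcal/mol, 39%; 64 steps of the kind a 1,3-dipolar cycloaddition of a diazo compound to a thiocarbonyl group: -21.1 kcal/mol, 32%; 46 steps of the kind a five-centre loss of nitrous acid from a nitroalkane: +17.8 kcal/mol, 61%. A next step of this step's class has 3 points to allow for around the class's median: eight of ten or more of its steps keep within that.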